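In `CC(=O)[C:3]#[N+:4][N-:5]C.Br[C:7]#[CH:2]>>CC(=O)[c:3]1[n:4][n:5](C)[cH:2][c:7]1Br`, which bonds have to be made, and which have to change? Two bonds have to be made, C3-C7 and N5-C2, and the two triple bonds C3-N4 and C7-C2 have to give up bond order. As drawn, from left to right, this step is a 1,3-dipolar cycloaddition of a nitrile imine to an alkyne.

What does each molecule bring? The nitrile imine `C[N-:5][N+:4]#[C:3]C(C)=O` has C3, N4 and N5 in a row. C3 carries an acetyl group and is joined to N4 by a triple bond. N4 bears the formal positive charge and stands between C3 and N5. N5 bears the formal negative charge and a methyl group. The alkyne `[CH:2]#[C:7]Br` has two carbons joined by a triple bond: C7 carries a bromine atom, and C2 carries a hydrogen atom.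

Which end meets which? As drawn, C3, the carbon with the acetyl group, pairs with C7, the carbon with the bromine. N5, the nitrogen with the methyl group, pairs with C2, the carbon with the hydrogen. You can read this straight off the labels: C3-C7 joins carbon to carbon, and N5-C2 joins nitrogen to carbon. And N4? It takes on no new partner and stays between C3 and N5.

What is new at the end? The product `CC(=O)[c:3]1[n:4][n:5](C)[cH:2][c:7]1Br` is a pyrazole: a five-membered ring of C3, N4, N5, C2 and C7, drawn with no formal charges.

In this class two molecules meet at the saddle point; level, geometries and harmonic frequencies: B3LYP-D3(BJ)/def2-SVP, gas phase; both barriers count from the separated molecules. Vibrations keep half a quantum each even at absolute zero: the zero-point energy; its change on the way to the saddle point goes into the barrier. In electronic energy 6.2 kcal/mol, with zero-point energy 6.9 kcal/mol: this reaction's correction comes to +0.7 kcal/mol. Four in five of 108 counted reactions of the class show a correction from +0.5 kcal/mol to +1.1 kcal/mol, median +0.8 kcal/mol. What to try on a further reaction of the class: add 0.8 kcal/mol, allow a margin of 0.3 kcal/mol; at least four cases in five stayed inside that. 6.2 kcal/mol plus 0.8 kcal/mol makes 7.0 kcal/mol; computed: 6.9 kcal/mol; the gap, 0.1 kcal/mol, lies inside the margin.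

How often such an estimate holds was counted on some computed cases of the class; for further cases it may hold less often.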